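What sits on the reacting atoms? The reaction as drawn is `Fc1cccc([C:5]#[N+:4][S-:3])c1.CS[CH:8]=[CH2:1]>>CS[C@@H:8]1[C:5](c2cccc(F)c2)=[N:4][S:3][CH2:1]1`. C5 carries a fluorinated phenyl ring and is triply bonded to N4, which bears the formal positive charge; S3, at the end of the chain, bears the formal negative charge. In the alkene, C8 carries a methylthio group and C1 is a bare methylene end. As drawn, from left to right, this step is a 1,3-dipolar cycloaddition of a nitrile sulfide to an alkene. Two bonds form, C5-C8 and S3-C1. C8-C1 drops to a single bond, and C5-N4, triple as drawn, is a double bond in the product. The product ring has five members: one sulfur, one nitrogen and three carbons.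

What might one guess from the structures alone? The forecaster reasoned that the methylthio group would donate electrons into the alkene. Mistaking the sulfur for the electrophilic end, which in a nitrile sulfide is the carbon, it argued that this donation should make the alkene a good partner for the dipole, and that the barrier should be low. And the energy of the whole step? The forecaster judged the dipole a high-energy species with a weak nitrogen-sulfur link. It expected a strong release of energy as the triple bond and the alkene pi bond gave way to two new sigma bonds and a stable ring imine.

A guess needs a yardstick: which energy, counted from which zero? What follows is electronic energy at ωB97M-V/def2-TZVP on geometries from B3LYP-D3(BJ)/def2-SVP in the gas phase wherever nothing else is named, with each barrier counted from the separated molecules. How high is the saddle point, then? The calculation gives a barrier in electronic energy above the separated molecules at ωB97M-V/def2-TZVP//B3LYP-D3(BJ)/def2-SVP in the gas phase that comes to 10.8 kcal/mol. The blind forecast of 9.0 kcal/mol for the barrier in electronic energy above the separated molecules at ωB97M-V/def2-TZVP//B3LYP-D3(BJ)/def2-SVP in the gas phase was 1.8 kcal/mol too low, which counts as a hit.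

Is the bare electronic figure enough? Zero-point energy is the vibrational energy that a molecule keeps even in its lowest state. Counting it, the saddle point stands at a barrier in electronic energy with zero-point energy above the separated molecules at ωB97M-V/def2-TZVP//B3LYP-D3(BJ)/def2-SVP in the gas phase that comes to 11.7 kcal/mol. Going from electronic energy to electronic energy with zero-point energy at B3LYP-D3(BJ)/def2-SVP in the gas phase moves the barrier, counted from the separated molecules, by 0.9 kcal/mol, which counts as about the same.

Does enthalpy change the answer? The step shows a barrier in enthalpy above the separated molecules at ωB97M-V/def2-TZVP//B3LYP-D3(BJ)/def2-SVP in the gas phase that comes to 11.3 kcal/mol. Going from electronic energy to enthalpy at B3LYP-D3(BJ)/def2-SVP in the gas phase moves the barrier, counted from the separated molecules, by 0.5 kcal/mol, which counts as about the same.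

And free energy? Here the calculation arrives at a barrier in free energy (harmonic, 1 atm) above the separated molecules at ωB97M-V/def2-TZVP//B3LYP-D3(BJ)/def2-SVP in the gas phase that comes to 24.7 kcal/mol. Going from electronic energy to free energy (harmonic, 1 atm) at B3LYP-D3(BJ)/def2-SVP in the gas phase raises the barrier, counted from the separated molecules, by 13.9 kcal/mol.

Does the handling of the low modes matter? Treated after Grimme, they give a barrier in free energy (low modes after Grimme, 1 atm) above the separated molecules at ωB97M-V/def2-TZVP//B3LYP-D3(BJ)/def2-SVP in the gas phase that comes to 25.4 kcal/mol.

One choice remains open, the standard state. The harmonic treatment now comes with a barrier in free energy (harmonic, 1 M) above the separated molecules at ωB97M-V/def2-TZVP//B3LYP-D3(BJ)/def2-SVP in the gas phase that comes to 22.8 kcal/mol. The Grimme treatment then stands at a barrier in free energy (low modes after Grimme, 1 M) above the separated molecules at ωB97M-V/def2-TZVP//B3LYP-D3(BJ)/def2-SVP in the gas phase that comes to 23.5 kcal/mol.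

Where does the step lead? The path ends with a reaction energy in electronic energy between the minima at the two ends of the path at ωB97M-V/def2-TZVP//B3LYP-D3(BJ)/def2-SVP in the gas phase that comes to -44.5 kcal/mol. The same two minima show a reaction energy in electronic energy between the minima at the two ends of the path at B3LYP-D3(BJ)/def2-SVP in the gas phase that comes to -35.4 kcal/mol. The separated molecules show a reaction energy in electronic energy between the separate, relaxed molecules of the two sides at ωB97M-V/def2-TZVP//B3LYP-D3(BJ)/def2-SVP in the gas phase that comes to -51.5 kcal/mol. The blind forecast of -52.0 kcal/mol for the reaction energy in electronic energy between the separate, relaxed molecules of the two sides at ωB97M-V/def2-TZVP//B3LYP-D3(BJ)/def2-SVP in the gas phase was 0.5 kcal/mol too low, which counts as a hit.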